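How high is the barrier of this step, and how far does the number differ from one level of theory to another?

Let us start with the drawing, before any energy: `C[SiH:6](C)[O:3]/[CH:4]=[CH:5]\[CH:8]=[N:1]\c1ccccc1F>>C[SiH:6](C)[N:1](c1ccccc1F)/[CH:8]=[CH:5]\[CH:4]=[O:3]`. On the left, O3 carries the silicon atom Si6, and Si6 bears two methyl groups and one hydrogen. O3 is also bonded to C4, and C4 is joined by a double bond to C5. C5 is bonded to C8, and C8 is joined by a double bond to N1. N1 carries a phenyl ring with a fluorine on the ring carbon next to the point of attachment. So five atoms lie along the chain from O3 to N1: O3, C4, C5, C8 and N1.

Now compare the right side. Si6 sits on N1, so the N1-Si6 bond forms and the O3-Si6 bond breaks. In the same step, C4-O3 rises to a double bond and C8-C5 rises to a double bond, while N1-C8 drops to a single bond and C5-C4 drops to a single bond. The step drawn here, read from left to right, is a 1,5-shift of a silyl group from oxygen to nitrogen.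

The saddle point and the minima on both sides were optimised at B3LYP-D3(BJ)/def2-SVP, and every other level is a single point on those geometries. That leaves three open questions. How high is the barrier at the level of the geometries? What do the other levels give? And what lies between the two sides?

What follows is electronic energy at B3LYP-D3(BJ)/def2-SVP in the gas phase wherever nothing else is named, with each barrier counted from the reactant at its lowest located minimum. The step has a barrier of 6.9 kcal/mol in electronic energy above the reactant at its lowest located minimum at B3LYP-D3(BJ)/def2-SVP in the gas phase. Take the other levels in the order of their names, one functional and then the next, one basis set and then the next. With the dispersion term removed, the calculation arrives at a barrier of 8.4 kcal/mol in electronic energy above the reactant at its lowest located minimum at B3LYP/def2-SVP//B3LYP-D3(BJ)/def2-SVP in the gas phase. A second basis set brings a barrier of 8.1 kcal/mol in electronic energy above the reactant at its lowest located minimum at B3LYP-D3(BJ)/def2-TZVP//B3LYP-D3(BJ)/def2-SVP in the gas phase. A second functional on the first basis set brings a barrier of 4.8 kcal/mol in electronic energy above the reactant at its lowest located minimum at PBE0-D3(BJ)/def2-SVP//B3LYP-D3(BJ)/def2-SVP in the gas phase. That functional on the second basis set brings a barrier of 5.8 kcal/mol in electronic energy above the reactant at its lowest located minimum at PBE0-D3(BJ)/def2-TZVP//B3LYP-D3(BJ)/def2-SVP in the gas phase.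

Now the two sides of the step. The geometry's own level has a reaction energy of 2.1 kcal/mol in electronic energy between the separate, relaxed molecules of the two sides at B3LYP-D3(BJ)/def2-SVP in the gas phase. With the dispersion term removed, there is a reaction energy of 4.0 kcal/mol in electronic energy between the separate, relaxed molecules of the two sides at B3LYP/def2-SVP//B3LYP-D3(BJ)/def2-SVP in the gas phase. The second basis set brings a reaction energy of 3.5 kcal/mol in electronic energy between the separate, relaxed molecules of the two sides at B3LYP-D3(BJ)/def2-TZVP//B3LYP-D3(BJ)/def2-SVP in the gas phase. The second functional brings a reaction energy of 0.8 kcal/mol in electronic energy between the separate, relaxed molecules of the two sides at PBE0-D3(BJ)/def2-SVP//B3LYP-D3(BJ)/def2-SVP in the gas phase on the first basis set. On the second basis set, it brings a reaction energy of 2.5 kcal/mol in electronic energy between the separate, relaxed molecules of the two sides at PBE0-D3(BJ)/def2-TZVP//B3LYP-D3(BJ)/def2-SVP in the gas phase.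

Finally, set each barrier against the one at the geometry's own level, starting with the dispersion term. At B3LYP-D3(BJ)/def2-SVP, in electronic energy, the D3(BJ) dispersion term lowers the barrier, counted from the reactant at its lowest located minimum, by 1.4 kcal/mol. Next comes the second basis set: in electronic energy in the gas phase, the change from B3LYP-D3(BJ)/def2-SVP to B3LYP-D3(BJ)/def2-TZVP//B3LYP-D3(BJ)/def2-SVP raises the barrier, counted from the reactant at its lowest located minimum, by 1.1 kcal/mol. Then comes the second functional on the first basis set: in electronic energy in the gas phase, the change from B3LYP-D3(BJ)/def2-SVP to PBE0-D3(BJ)/def2-SVP//B3LYP-D3(BJ)/def2-SVP lowers the barrier, counted from the reactant at its lowest located minimum, by 2.1 kcal/mol. Last comes that functional on the second basis set: in electronic energy in the gas phase, the change from B3LYP-D3(BJ)/def2-SVP to PBE0-D3(BJ)/def2-TZVP//B3LYP-D3(BJ)/def2-SVP lowers the barrier, counted from the reactant at its lowest located minimum, by 1.1 kcal/mol.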